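What the forecaster could see in this case was limited to the structures, the bonds that change, the level, the medium and the question put; what it could not see was any number from the calculation. The step as drawn is `[CH2:7]=[O+:8][O-:6].c1cc([CH:9]=[CH2:4])co1>>c1cc([C@H:9]2[CH2:7][O:8][O:6][CH2:4]2)co1`. The step drawn here, read from left to right, is a 1,3-dipolar cycloaddition of a carbonyl oxide to an alkene. Partner A is `[CH2:7]=[O+:8][O-:6]`, which bears O6, C7 and O8, and partner B is `[CH2:4]=[CH:9]c1ccoc1`, which bears C4 and C9.

In partner A, the carbon C7 is double-bonded to the central, positively charged oxygen O8, and O6 is the terminal, negatively charged oxygen. In partner B, the vinyl group stands on the furan ring at C9, and C4 is its terminal methylene end. Two bonds form, C7-C9 and O6-C4, each joining one end of partner A to one end of the vinyl group. C7-O8 drops to a single bond, and C9-C4 drops to a single bond. The product carries a five-membered ring of three carbons and two linked oxygens, with the furan ring as its substituent. Nothing in the drawing says how far either new bond has come at the saddle point, or how high that point lies.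

The forecaster reasoned that a carbonyl oxide is a very reactive dipole. It reasoned that the furyl group on C9 would raise the frontier orbital energy of the alkene and bring the barrier down further. The forecaster expected a barrier counted from the separated molecules with zero-point energy included. It expected the terminal oxygen O6 to reach for the unsubstituted carbon C4. The partial positive charge left on C9 should then spread into the furan ring. The forecaster judged that O6-C4 should be clearly the shorter of the two forming bonds at the transition state. The forecaster expected an early transition state since it judged the step strongly exothermic and the dipole very reactive.

What follows concerns this one exo saddle point, and geometry comes before any energy. The calculation locates it with a single imaginary frequency of 220i cm-1. The optimised structure has C7-C9 measuring 2.48 Å at the transition state. The forecast of 2.45 Å for C7-C9 was 0.03 Å too short, which counts as a hit. Across the oxygen end of the dipole, the same structure has O6-C4 measuring 2.29 Å. The forecast of 2.05 Å for O6-C4 was 0.24 Å too short. The path ends with C7-C9 measuring 1.56 Å at the product end of the path and O6-C4 measuring 1.42 Å.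

The next question concerns the electrons, and here the bond orders are of Wiberg's kind, in the IAO basis and the charges are IAO charges, at B3LYP-D3(BJ)/def2-SVP. The forming bonds carry C7-C9 with a bond order of 0.20 at the transition state and O6-C4 with a bond order of 0.23. For the bonds drawn double on the left of the reaction, the saddle point has C7-O8 with a bond order of 1.43 and C9-C4 with a bond order of 1.66. On average the two forming bonds stand at 22% of their change in bond order. The blind forecast that the transition state would be early holds: the transition state is early. O6-C4 and C7-C9 are about equally far along at the transition state, and the structure shows a synchronicity of 0.96 at the transition state. On the vibrational side, C7-C9 makes up 54% of the stretching of the two forming bonds in the imaginary mode, and O6-C4 makes up 46% of the stretching of the two forming bonds in the imaginary mode.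

Two further descriptions of the partners belong here. Partner A has the HOMO of partner A at -6.7 eV at B3LYP-D3(BJ)/def2-SVP and the LUMO of partner A at -2.6 eV at B3LYP-D3(BJ)/def2-SVP. Partner B has the HOMO of partner B at -6.1 eV at B3LYP-D3(BJ)/def2-SVP and the LUMO of partner B at -0.8 eV at B3LYP-D3(BJ)/def2-SVP. Across the two partners, the gap from the HOMO of partner A to the LUMO of partner B at B3LYP-D3(BJ)/def2-SVP, 5.9 eV, is larger than the gap from the HOMO of partner B to the LUMO of partner A at B3LYP-D3(BJ)/def2-SVP, 3.5 eV. Between them, partner B has given up 0.04 e of charge at the transition state, and partner A has taken up 0.04 e of charge at the transition state.

Energies come next. What follows is electronic energy with zero-point energy at ωB97M-V/def2-TZVP on geometries from B3LYP-D3(BJ)/def2-SVP in the gas phase wherever nothing else is named, with each barrier counted from the separated molecules. For the cost of reaching the saddle-point geometry, the electronic distortion energy of partner A at B3LYP-D3(BJ)/def2-SVP in the gas phase, 3.5 kcal/mol, and that of partner B, 3.3 kcal/mol, are about the same. Opposite that cost stands an electronic interaction energy of -11.7 kcal/mol between the two distorted partners at the transition state at B3LYP-D3(BJ)/def2-SVP in the gas phase. Over the whole step, the calculation gives a -63.0 kcal/mol reaction energy in electronic energy with zero-point energy between the separate, relaxed molecules of the two sides at ωB97M-V/def2-TZVP//B3LYP-D3(BJ)/def2-SVP in the gas phase. From the complex, the path meets a 4.6 kcal/mol barrier in electronic energy with zero-point energy above the complex of the two partners at ωB97M-V/def2-TZVP//B3LYP-D3(BJ)/def2-SVP in the gas phase. Taken from the separated molecules, the same saddle point gives a -0.3 kcal/mol barrier in electronic energy with zero-point energy above the separated molecules at ωB97M-V/def2-TZVP//B3LYP-D3(BJ)/def2-SVP in the gas phase. The blind forecast of 8.0 kcal/mol for the barrier in electronic energy with zero-point energy above the separated molecules at ωB97M-V/def2-TZVP//B3LYP-D3(BJ)/def2-SVP in the gas phase was 8.3 kcal/mol too high. Counted from the separated molecules this barrier is negative: the two first bind to a complex 4.9 kcal/mol below them, and the saddle point still lies below where they started.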